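The forecaster's first thought was to set the two structures side by side. The step in question is `CO/[C:9]([CH3:2])=[CH:8]/[C:7](C)=[O:5]>>CO[C:9](=[CH2:2])/[CH:8]=[C:7](/C)[OH:5]`. On the left, C9 carries the methoxy group and the methyl carbon C2, and a double bond joins it to C8. C8 is bonded to C7, which bears a methyl group of its own and the carbonyl oxygen O5. On the right, the former H2 sits on O5 and C2 has become a terminal methylene carbon. H2-O5 forms and H2-C2 breaks in the same step. C2-C9 rises to a double bond and C8-C7 rises to a double bond, while C9-C8 drops to a single bond and C7-O5 drops to a single bond.

As drawn, from left to right, this step is a [1,5] sigmatropic shift of hydrogen from a methyl group, cis to the carbonyl group, to the oxygen of an enone or enal, giving a dienol.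

The forecaster reasoned that H2 would pass from C2 to O5 within a cyclic arrangement of these atoms. It reasoned that a carbon-hydrogen bond would have to break while H2 was only partly bonded to O5. The forecaster thought that a methyl carbon would be a poor hydrogen donor. The methoxy group on C9 should lower the barrier to a limited degree. Oxygen as the acceptor was thought to help as well, because the new oxygen-hydrogen bond would be strong. The forecaster judged the dienol to be less stable than the starting ketone, so that the step should cost energy. The forecaster concluded that the transition state would lie on the product side and would be late. It expected the carbon-hydrogen bond to be considerably stretched there, and it expected the oxygen-hydrogen bond to be well on its way to its final length.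

For the energies that come next, unless the sentence names something else, read every energy as electronic energy at ωB97M-V/def2-TZVP on geometries from B3LYP-D3(BJ)/def2-SVP in the gas phase and every barrier as measured from the minimum at the reactant end of the path. The surrounding medium is one question to settle ahead of the barrier itself. At B3LYP-D3(BJ)/def2-SVP, in electronic energy, a conductor-like polarizable continuum model of acetonitrile in place of the gas phase raises the barrier, counted from the reactant at its lowest located minimum, by 1.1 kcal/mol. A second continuum treatment of that medium is available. At B3LYP-D3(BJ)/def2-SVP, in electronic energy, the SMD (solvation model based on density) continuum model of acetonitrile in place of the gas phase moves the barrier, counted from the reactant at its lowest located minimum, by 0.7 kcal/mol: the two values count as about the same. The other medium tried receives the same two treatments. At B3LYP-D3(BJ)/def2-SVP, in electronic energy, a conductor-like polarizable continuum model of toluene in place of the gas phase moves the barrier, counted from the reactant at its lowest located minimum, by 0.6 kcal/mol: the two values count as about the same. At B3LYP-D3(BJ)/def2-SVP, in electronic energy, the SMD (solvation model based on density) continuum model of toluene in place of the gas phase moves the barrier, counted from the reactant at its lowest located minimum, by 0.5 kcal/mol: the two values count as about the same.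

The barrier itself comes next. Level after level on the same structures (the saddle point and the minima on both sides, from B3LYP-D3(BJ)/def2-SVP), the barrier in electronic energy above the minimum at the reactant end of the path in the gas phase reads 27.3 kcal/mol at B3LYP-D3(BJ)/def2-SVP, 30.8 kcal/mol at B3LYP-D3(BJ)/6-31G(d), 30.0 kcal/mol at M06-2X/6-311+G(d,p), 30.0 kcal/mol at ωB97X-D/def2-TZVP and 29.7 kcal/mol at ωB97M-V/def2-TZVP. The blind forecast of 33.0 kcal/mol for the barrier in electronic energy above the minimum at the reactant end of the path at ωB97M-V/def2-TZVP//B3LYP-D3(BJ)/def2-SVP in the gas phase came out 3.3 kcal/mol too high. The two ends of the step are then compared, and the calculation has a reaction energy of 16.2 kcal/mol in electronic energy between the minima at the two ends of the path at ωB97M-V/def2-TZVP//B3LYP-D3(BJ)/def2-SVP in the gas phase. As for the course of the path, the path has a single stage.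

The geometry of the saddle point can now be taken up, beginning with the bond that breaks. The optimised reactant has H2-C2 measuring 1.10 Å at the reactant end of the path, and the saddle point has H2-C2 measuring 1.43 Å at the transition state. The forecast of 1.40 Å for H2-C2 came out 0.03 Å too short, which counts as a hit. On the oxygen side, the optimised product has H2-O5 measuring 0.98 Å at the product end of the path, and the saddle point has H2-O5 measuring 1.21 Å at the transition state. The forecast of 1.25 Å for H2-O5 came out 0.04 Å too long, which counts as a hit.

A further convention applies from here on: the charges are IAO charges and the bond orders are of Wiberg's kind, in the IAO basis, at B3LYP-D3(BJ)/def2-SVP. The saddle point carries an H2-C2 bond order of 0.41 at the transition state and an H2-O5 bond order of 0.44. The carbon chain shows a C2-C9 bond order of 1.33, a C9-C8 bond order of 1.28 and a C8-C7 bond order of 1.40. The oxygen end has a C7-O5 bond order of 1.38.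

The charges can be read atom by atom. For the migrating hydrogen the calculation has H2 with a charge of 0.16 e at the reactant end of the path and H2 with a charge of 0.27 e at the transition state. The carbon it leaves appears as C2 with a charge of -0.40 e at the reactant end of the path and C2 with a charge of -0.50 e at the transition state. The oxygen it reaches appears as O5 with a charge of -0.45 e at the reactant end of the path and O5 with a charge of -0.44 e at the transition state.

The remaining question concerns the distance covered by the two bonds to hydrogen. H2-C2 has covered 59% of the way to its product bond order, and H2-O5 has covered 56% of the way to its product bond order. The two forming and breaking bonds have made 57% of their change in bond order on average. H2-C2 and H2-O5 are about equally far along at the transition state. As to where the saddle point stands along the path, the blind forecast that the transition state would be late does not hold: this is a central transition state.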